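`C[C@@H:9](Cc1ccccc1)[C:8](=O)[CH:6]=[N+:2]=[N-:7]`

Bonds to make and break on this one: C9-C6 to make, C9-C8 and C6-N2 to break, all labelled in `C[C@@H:9](Cc1ccccc1)[C:8](=O)[CH:6]=[N+:2]=[N-:7]>>C[C@@H:9](Cc1ccccc1)[CH:6]=[C:8]=O.[N:2]#[N:7]`. As drawn, from left to right, this step is a Wolff rearrangement.

The reactant is one molecule, a diazo ketone. Reading along the chain, C9 is a stereocentre carrying a hydrogen, a methyl group, a benzyl group and the carbonyl carbon C8. C8 bears the carbonyl oxygen and is joined to C6 by a single bond. C6 carries one hydrogen and is double-bonded to N2, which is double-bonded to N7. The formal charges all sit at that end of the molecule: plus on N2, minus on N7. The methyl group, the benzyl group with its phenyl ring and the hydrogen on C9 are bystanders, with none of their bonds among the changes.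

Now the changes. C9 moves from C8 to C6, so C9-C8 breaks and C9-C6 forms. C6-N2 breaks as well, and N2 and N7 leave as a separate molecule. C8-C6 rises to a double bond.

What comes out is the ketene `C[C@H:9]([CH:6]=[C:8]=O)Cc1ccccc1`, with C6 bearing its hydrogen and C9, and C8 bearing just its oxygen and C6, plus dinitrogen `[N:2]#[N:7]`, in which N2-N7 is a triple bond. No formal charges remain. C9 keeps its drawn configuration in the labelled structures, with C6 standing where C8 stood.

The geometries come from B3LYP-D3(BJ)/def2-SVP; the barriers, electronic energies in the gas phase, count from the reactant at its lowest located minimum. Between B3LYP/def2-SVP and B3LYP-D3(BJ)/def2-SVP this step's barrier moves by -0.4 kcal/mol: from 42.0 kcal/mol to 41.6 kcal/mol. The class's own record, 103 steps computed alike: a median move of 0.0 kcal/mol, eight of ten from -0.7 kcal/mol to +0.7 kcal/mol: this step lies inside that span. A small median move, 0.0 kcal/mol: what counts on a next step of this class computed alike is the allowance, 0.7 kcal/mol around the barrier at B3LYP/def2-SVP with the median added: it held in eight of ten or more of these steps. For this step too the sum came within the allowance: 42.0 kcal/mol, 0.4 kcal/mol from its barrier at B3LYP-D3(BJ)/def2-SVP; taken as it is, the barrier at B3LYP/def2-SVP misses that at B3LYP-D3(BJ)/def2-SVP by 0.4 kcal/mol; this step is one of the 103 steps counted. With the geometries unchanged, a better level, ωB97M-V/def2-TZVP, gives this step a barrier of 33.3 kcal/mol.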